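`O=[C:1]1[O:8][CH2:2][CH:9]=[CH:6][C@H:7]1C(F)(F)F>>O=[C:1]=[O:8].FC(F)(F)/[CH:7]=[CH:6]\[CH:9]=[CH2:2]`

`CC(C)(C)[C@H:7]1[CH:6]=[CH:9][CH2:2][O:8][C:1]1=O>>CC(C)(C)/[CH:7]=[CH:6]\[CH:9]=[CH2:2].O=[C:1]=[O:8]`

The two reactions shown share their class: either one, taken from left to right as drawn, is a retro-hetero-Diels-Alder loss of carbon dioxide from a 3,6-dihydro-2-pyranone to a diene.

The trifluoromethyl member and the tert-butyl member share one ring skeleton and one set of atom labels. Each left-hand side is a single molecule with a six-membered ring. Around that ring stand C1, which carries the carbonyl oxygen, then O8, C2, C9, C6 and C7, with C7 joined back to C1 and a double bond between C6 and C9. Each right-hand side is two molecules: carbon dioxide, made of C1, O8 and the carbonyl oxygen, and an open-chain diene with the carbon chain C7, C6, C9, C2. Two bonds break, C7-C1 and C2-O8. O8-C1 rises to a double bond, C7-C6 rises to a double bond and C9-C2 rises to a double bond, while C6-C9 drops to a single bond. The one group changed is the substituent on C7: a trifluoromethyl group in the trifluoromethyl member, a tert-butyl group in the tert-butyl member. On the left-hand side that group stands on C7, an atom whose bonds change, the ring carbon bound to C1. On the right-hand side it stands on C7 again, at one terminus of the diene, with C2 at the other.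

The same structures, optimised at B3LYP-D3(BJ)/def2-SVP, are used for both kinds of energy, and the harmonic frequencies come from that level; only the kind of energy changes; level and medium stay B3LYP-D3(BJ)/def2-SVP and the gas phase; a reaction energy is, for both members, the difference between the separate, relaxed molecules of the two sides, left-hand side subtracted from right-hand side; lower means further towards the negative; at 1.0 kcal/mol or less apart, two reaction energies are too close to call; free energy is meant at 298.15 K, with each molecule as an ideal gas at 1 atm; two product molecules have more free motion than the one reactant had, and only the free energy counts that gain of entropy.

In electronic energy, 1.1 kcal/mol is computed as the reaction energy of the trifluoromethyl member, 4.5 kcal/mol as that of the tert-butyl member, so that the trifluoromethyl member lies 3.4 kcal/mol lower.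

In free energy the trifluoromethyl member shows a reaction energy of -15.5 kcal/mol, the tert-butyl member one of -11.1 kcal/mol; the trifluoromethyl member's reaction energy is the lower of the two, by 4.4 kcal/mol.

On paper, the tert-butyl member's reaction forwards and the trifluoromethyl member's backwards add up to an exchange, whose energy is the tert-butyl member's reaction energy less the trifluoromethyl member's.

The trifluoromethyl member's reaction energy shifts by -16.6 kcal/mol between electronic energy and free energy; the tert-butyl member's shifts by -15.6 kcal/mol; that takes the difference from +3.4 kcal/mol to +4.4 kcal/mol: a change of 1.0 kcal/mol.

For 300 pairs from 247 reactions of the class, the median shift of a reaction energy is 14.4 kcal/mol in size, the median change of a difference 0.5 kcal/mol; eight in ten differences change by 1.2 kcal/mol or less; ranking is possible in electronic energy for 215 pairs: in free energy the ranking comes out the same in 176, opposite in 1, too close to call in 38; this pair is part of that count.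

For one more pair from the class, the difference in electronic energy is kept as the estimate in free energy, with 1.2 kcal/mol either way covering eight cases out of ten; of the 215 ranked pairs the ranking survives in 176; single reaction energies are shifted at least twice as much, 14.4 kcal/mol against 0.5 kcal/mol in the median; the 1.2 kcal/mol reflects how the differences scatter, not how accurate the harmonic treatment is.

For this pair the rule is off by 1.0 kcal/mol, a miss within the 1.2 kcal/mol that covers eight pairs in ten; the ranking is the same both times: the trifluoromethyl member lies lower in electronic energy and in free energy.

How often such an estimate holds was counted on some computed cases of the class; for further cases it may hold less often.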